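The reaction `COC(OC)/[C:7](=[N:2]\C)[C:8](C)=[N+:9]=[N-:3]>>COC(OC)[c:7]1[n:2](C)[n:3][n:9][c:8]1C` asks for one bond to be made, N2-N3, and for three drawn bonds to change their order, N2-C7, C7-C8 and C8-N9. As drawn, from left to right, this step is a ring closure of an alpha-diazoimine to a 1,2,3-triazole. The reactant is an open chain. C7 carries a dimethoxymethyl group, a double bond to N2 and a single bond to C8. N2 bears a methyl group. C8 bears a methyl group and a double bond to N9, and N9 has a double bond to the terminal N3. This diazo unit has a positive formal charge on N9 and a negative one on N3. N2 and N3 are the two ends of the chain that runs through C7, C8 and N9. The product is a five-membered ring of three nitrogen atoms and two carbon atoms, and it has no formal charges. N2-N3 closes the ring, whose atoms run N2, N3, N9, C8, C7. No bond of the reactant is drawn as broken. In the Kekulé drawing of the product, N2-C7 and C8-N9 drop to single bonds and C7-C8 rises to a double bond. By reaction energy is meant the difference between the reactant and the product, each at its lowest located minimum; all energies are electronic energies in the gas phase; the geometries come from B3LYP-D3(BJ)/def2-SVP and stay the same at both levels. This step's reaction energy is -30.4 kcal/mol at M06-2X/def2-TZVP and -33.0 kcal/mol at ωB97M-V/def2-TZVP; the shift is -2.6 kcal/mol. Over 92 counted steps of this class, the shift has its median at -2.4 kcal/mol; -2.9 kcal/mol to -1.8 kcal/mol holds eight of ten; among those counted, this step lies inside that span. For a further step of this class, the estimate of the reaction energy at ωB97M-V/def2-TZVP is the value at M06-2X/def2-TZVP less 2.4 kcal/mol, usually to within 0.6 kcal/mol, as far as that span reaches from the median; the margin is on the shift between the two levels alone, not on how accurate either level is. Worked on this step, -30.4 kcal/mol less 2.4 kcal/mol makes -32.8 kcal/mol; the value computed at ωB97M-V/def2-TZVP is -33.0 kcal/mol, a gap of 0.2 kcal/mol, inside the margin.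

How often such an estimate holds was counted on some computed cases of the class; for further cases it may hold less often.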